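`Cl[C:1]1=[CH:6][CH:7]=[CH:5]C1.O=C[C:8](Br)=[CH2:3]`

Look at the diene to begin with. Each of the four is a ring of five carbons with two double bonds, and each carries one group on C1, a terminus of the diene: a chlorine atom in `Cl[C:1]1=[CH:6][CH:7]=[CH:5]C1`, a methyl group in `C[C:1]1=[CH:6][CH:7]=[CH:5]C1`, an ethyl group in `CC[C:1]1=[CH:6][CH:7]=[CH:5]C1` and a methoxy group in `CO[C:1]1=[CH:6][CH:7]=[CH:5]C1`. The other terminus, C5, carries one hydrogen and no group. The partner is the same in all four: `[CH2:3]=[C:8](Br)C=O`. Its C8 bears a bromine atom and an aldehyde group, and its C3 is a bare methylene end.

What happens to these atoms? Take the chloro member as your example: `Cl[C:1]1=[CH:6][CH:7]=[CH:5]C1.O=C[C:8](Br)=[CH2:3]>>O=C[C@@:8]1(Br)[C@H:5]2C[C@:1](Cl)([CH:6]=[CH:7]2)[CH2:3]1`. Two bonds form, C1-C3 and C5-C8, and the reacting atoms make a ring of six atoms at the transition state. C6-C7 rises to a double bond. C1-C6 drops to a single bond, C7-C5 drops to a single bond and C3-C8 drops to a single bond. Now read the product, `O=C[C@:8]1(Br)[CH2:3][C@@:1]2(Cl)[CH:6]=[CH:7][C@@H:5]1C2`. The old ring survives, with its unlabelled methylene between C1 and C5, and a new six-membered ring holds C1, C6, C7, C5, C8 and C3. You can draw the same changes for all four members, with the same labels.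

So what differs from member to member? Only the group on C1. Sort the groups as drawn. The methyl and ethyl groups are attached through carbon, and the ethyl group has a second carbon on the end. The methoxy group is attached through oxygen. The chloro member has a halogen directly on the ring. In every case the group stands on the carbon that bonds to C3, while C8, with its bromine and aldehyde, bonds to the unsubstituted terminus C5.

What should such a group do to the barrier? Let us follow a forecaster who saw the structures and none of the numbers. The forecaster reasoned that electronics would matter more than size at C1, and that the ranking would follow how each group shifts the electron richness of the diene. The forecaster expected that the methoxy group would be a strong donor through its oxygen lone pair. It expected that this group would raise the frontier orbital of the diene the most and make the reaction with the electron-poor dienophile easiest. The forecaster thought that methyl and ethyl would be weak donors and would lie close to each other. It expected that the ethyl member would come marginally below the methyl member, with a little more electron release and a slightly larger surface for attractive contact with the dienophile. The forecaster reasoned that the chloro group would withdraw electrons from C1 and return only a little. It expected that the chloro member would have the highest barrier.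

Now to the calculation. The level is ωB97M-V/def2-TZVP//B3LYP-D3(BJ)/def2-SVP in the gas phase and the energies are given in electronic energy, unless something else is named; a barrier is counted from the separated molecules. How high are the barriers? The blind forecast that the barriers would rise in the order the methoxy member, the ethyl member, the methyl member and the chloro member does not hold: in rising order of the barrier in electronic energy above the separated molecules at ωB97M-V/def2-TZVP//B3LYP-D3(BJ)/def2-SVP in the gas phase: the ethyl member, 10.4 kcal/mol, and the methyl member, 10.5 kcal/mol, about the same; the chloro member, 11.7 kcal/mol, and the methoxy member, 12.3 kcal/mol, about the same. Across the four members you are looking at a range of 1.9 kcal/mol between the lowest and the highest value of the barrier in electronic energy above the separated molecules at ωB97M-V/def2-TZVP//B3LYP-D3(BJ)/def2-SVP in the gas phase in the series.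

Which quantity changes from member to member along with the barrier? Ask about one at a time. Start with the reaction energy. In rising order of the reaction energy in electronic energy between the separate, relaxed molecules of the two sides at ωB97M-V/def2-TZVP//B3LYP-D3(BJ)/def2-SVP in the gas phase: the chloro member, -32.7 kcal/mol, and the ethyl member, -31.9 kcal/mol, and the methyl member, -31.8 kcal/mol, about the same; the methoxy member, -28.4 kcal/mol.

Next, the geometry. By bond order is meant the Wiberg bond order in the IAO basis, by charge the IAO charge, at B3LYP-D3(BJ)/def2-SVP. Where on the path does the transition state sit? The transition state is early in all four members. How do the two forming bonds compare inside one member? Set the methyl member beside the methoxy member. C1-C3 at the transition state of the methyl member, 2.00 Å, is shorter than C5-C8, 2.61 Å. C1-C3 at the transition state of the methoxy member, 1.98 Å, is shorter than C5-C8, 2.49 Å. And the other two? C5-C8 at the transition state of the chloro member, 2.60 Å, is longer than C1-C3, 2.01 Å, and C5-C8 at the transition state of the ethyl member, 2.62 Å, is longer than C1-C3, 2.00 Å. Now line up C5-C8 on its own across the series. In rising order of the length of C5-C8 at the transition state: the methoxy member, 2.49 Å; the chloro member, 2.60 Å, and the methyl member, 2.61 Å, and the ethyl member, 2.62 Å, about the same.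

Charges come next, and you can begin at the atoms of C5-C8. The optimised structure of the methoxy member has C5 with a charge of -0.12 e at the transition state of the methoxy member and C8 with a charge of -0.13 e. The methyl member has C5 with a charge of -0.10 e at the transition state of the methyl member and C8 with a charge of -0.14 e. Move across to the methylene end. In rising order of the charge on C3 at the transition state: the methoxy member, -0.27 e; the chloro member, -0.24 e, and the ethyl member, -0.24 e, and the methyl member, -0.24 e, about the same. The group itself sits on C1. That atom is the last one to ask about. In rising order of the charge on C1 at the transition state: the chloro member, 0.02 e; the ethyl member, 0.05 e, and the methyl member, 0.06 e, about the same; the methoxy member, 0.23 e. Does the charge on C1 go along with the barrier here?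

Among the four members, in two of the four pairs that differ in both, the lower barrier in electronic energy above the separated molecules at ωB97M-V/def2-TZVP//B3LYP-D3(BJ)/def2-SVP in the gas phase goes with the less positive charge on C1 at the transition state, in the other two with the more positive: the two do not go one way together.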